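Two reactions stand side by side: the fluoro member, `[F:8][C:6][F:9].CC(C)(F)[C:4]#[CH:3]>>CC(C)(F)[C:4]1=[CH:3][C:6]1([F:8])[F:9]`, and the phenyl member, `[F:8][C:6][F:9].CC(C)(c1ccccc1)[C:4]#[CH:3]>>CC(C)(c1ccccc1)[C:4]1=[CH:3][C:6]1([F:8])[F:9]`. The two reactions shown share their class: either one, taken from left to right as drawn, is an addition of a singlet carbene to an alkyne (a cyclopropene forms).

The single change between the two structures is one group: the fluoro member has a fluorine atom where the phenyl member has a phenyl group. On the left-hand side of each reaction stand two molecules. One is the carbene, in which C6 carries F8 and F9. The other is a terminal alkyne, with C3 carrying a hydrogen atom and C4 carrying a carbon that bears two methyl groups and the changed group. On the right-hand side of each reaction stands one molecule, a cyclopropene, whose ring consists of C3, C4 and C6. The right-hand side has two bonds that the left-hand side has not: C6-C3 and C6-C4. The link between C3 and C4 is drawn as a triple bond on the left-hand side and as a double bond on the right-hand side, and no bond between two atoms is gone outright. The changed group stands on none of C3, C4 and C6. On both sides it is attached to the carbon next to C4, two bonds away from C4, and that carbon lies outside the ring on the right-hand side.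

The four reaction energies are electronic energies, computed for the gas phase; the same structures, those optimised at B3LYP-D3(BJ)/def2-SVP, are used at both levels; either member's reaction energy is a difference between the separate, relaxed molecules of the two sides: right-hand side less left-hand side; reaction energies are ranked with their signs, the more negative being the lower, and not ranked at 1.0 kcal/mol or less apart. Taken at M06-2X/def2-TZVP, the reaction energy is -55.5 kcal/mol in the fluoro member's case and -54.4 kcal/mol in the phenyl member's; the fluoro member's reaction energy is the lower of the two, by 1.1 kcal/mol. At ωB97M-V/def2-TZVP the reaction energy of the fluoro member is -51.9 kcal/mol and that of the phenyl member -51.0 kcal/mol; with a difference of 0.9 kcal/mol no lower member is named. Run the phenyl member's reaction forwards and the fluoro member's backwards, on paper: the energy of that exchange is the phenyl member's reaction energy less the fluoro member's. The shifts from M06-2X/def2-TZVP to ωB97M-V/def2-TZVP are +3.6 kcal/mol (the fluoro member) and +3.4 kcal/mol (the phenyl member); that takes the difference from +1.1 kcal/mol to +0.9 kcal/mol: a change of 0.2 kcal/mol. Within the class (249 counted pairs from 147 reactions), one reaction energy shifts by 2.7 kcal/mol and a pair's difference by 0.1 kcal/mol (median sizes); in eight pairs out of ten the difference changes by 0.2 kcal/mol at most; of 81 pairs with a lower member at M06-2X/def2-TZVP, that member is still the lower at ωB97M-V/def2-TZVP in 71, the other one in none, and the call is too close in 10; the pairs counted for the class include this pair. For one more pair from the class, carry the difference at M06-2X/def2-TZVP over unchanged; eight times out of ten the difference at ωB97M-V/def2-TZVP lies within 0.2 kcal/mol of that; the lower member stays the lower in 71 of 81 pairs that can be ranked; one reaction energy alone shifts by 2.7 kcal/mol in the median, at least double the 0.1 kcal/mol of a difference; the counts compare one setting with the other and give no verdict on either level. The rule, applied to this pair, misses by 0.2 kcal/mol, within the 0.2 kcal/mol allowed; at M06-2X/def2-TZVP the lower reaction energy belongs to the fluoro member; at ωB97M-V/def2-TZVP the call is too close.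

How often such an estimate holds was counted on some computed cases of the class; for further cases it may hold less often.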